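`C[C:8]1=[CH:4][C:1](C)(C)[NH:2][NH:7]1`

Bonds that change: C1-C4 breaks and N7-C8 breaks. Nothing new forms. The starting material is `C[C:8]1=[CH:4][C:1](C)(C)[NH:2][NH:7]1`, a five-membered ring in which C1 carries two methyl groups and is bonded to C4 and N2, N2 is bonded to N7, N7 to C8, and C8 (with its own methyl group) is double-bonded to C4. Cutting those two ring bonds splits the molecule into two fragments. One keeps C1, N2 and N7 in a chain: `[H]/[N:7]=[NH+:2]/[C-:1](C)C`, drawn with a negative formal charge on C1 and a positive one on N2, and with N2-N7 rising to a double bond. The other keeps C8 and C4: `C[C:8]#[CH:4]`, where C8-C4 rises to a triple bond as drawn. Whole step for reference: `C[C:8]1=[CH:4][C:1](C)(C)[NH:2][NH:7]1>>[H]/[N:7]=[NH+:2]/[C-:1](C)C.C[C:8]#[CH:4]`.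

Note to self on how the numbers were made. The saddle point and the minima on both sides of it were optimised at B3LYP-D3(BJ)/def2-SVP, in the gas phase. Every other level is a single point on those same structures.

Open questions. How high is the climb for opening a neutral ring into a charge-separated fragment plus an alkyne? What number does each of the other levels give for the same saddle point? What does the dispersion term do to the barrier? How far does the number differ at the level with the other functional and basis set?

Convention for everything below: unless something else is named, an energy here is an electronic energy at B3LYP-D3(BJ)/def2-SVP in the gas phase, and a barrier is counted from the minimum at the reactant end of the path.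

Barriers, starting with the geometry's own level. The ring opening has a barrier of 69.8 kcal/mol in electronic energy above the minimum at the reactant end of the path at B3LYP-D3(BJ)/def2-SVP in the gas phase. Leaving out the dispersion correction, the single points give a barrier of 70.0 kcal/mol in electronic energy above the minimum at the reactant end of the path at B3LYP/def2-SVP//B3LYP-D3(BJ)/def2-SVP in the gas phase. The third level in the set returns a barrier of 76.2 kcal/mol in electronic energy above the minimum at the reactant end of the path at ωB97M-V/def2-TZVP//B3LYP-D3(BJ)/def2-SVP in the gas phase.

Reaction energies next, same order of levels. The calculation finds a 55.4 kcal/mol reaction energy in electronic energy between the minima at the two ends of the path at B3LYP-D3(BJ)/def2-SVP in the gas phase. Then comes a 52.5 kcal/mol reaction energy in electronic energy between the minima at the two ends of the path at B3LYP/def2-SVP//B3LYP-D3(BJ)/def2-SVP in the gas phase. The third entry is a 60.3 kcal/mol reaction energy in electronic energy between the minima at the two ends of the path at ωB97M-V/def2-TZVP//B3LYP-D3(BJ)/def2-SVP in the gas phase.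

Now the shifts against the geometry's own level. For the dispersion term: at B3LYP-D3(BJ)/def2-SVP, in electronic energy, the D3(BJ) dispersion term moves the barrier, counted from the minimum at the reactant end of the path, by 0.2 kcal/mol, which counts as about the same. For the third level: in electronic energy in the gas phase, the change from B3LYP-D3(BJ)/def2-SVP to ωB97M-V/def2-TZVP//B3LYP-D3(BJ)/def2-SVP raises the barrier, counted from the minimum at the reactant end of the path, by 6.3 kcal/mol.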